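Notes to self on what "the barrier" means for one step. Start from the drawings. The azide `N#CC[N:6]=[N+:9]=[N-:3]` carries a cyanomethyl group on N6, and N3 is its free end, with N9 between them. The alkene `[CH2:7]=[C:8](C)S(C)(=O)=O` has a methyl group and a methylsulfonyl group on C8, while C7 is a plain methylene end. N6-C7 forms and N3-C8 forms in the same step, and C7-C8 and N6-N9 each drop to a single bond. The product `C[C@:8]1(S(C)(=O)=O)[CH2:7][N:6](CC#N)[N:9]=[N:3]1` is a five-membered ring in which C8 has four non-hydrogen neighbours.

The forecaster reasoned that the sulfonyl group would make the alkene more willing to react. It thought that the cyanomethyl group would blunt the azide a little. The methyl group on C8 was expected to push the barrier up somewhat. The forecaster judged azide additions to alkenes to be sluggish in general. For the reaction energy, it reasoned that trading two pi bonds for two sigma bonds should release energy, and that the quaternary ring carbon should take a bit of that back.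

Convention for everything below: the level is ωB97M-V/def2-TZVP//B3LYP-D3(BJ)/def2-SVP in the gas phase and the energies are given in electronic energy, unless something else is named; a barrier is counted from the separated molecules. For the climb to the saddle point I get a barrier of 17.1 kcal/mol in electronic energy above the separated molecules at ωB97M-V/def2-TZVP//B3LYP-D3(BJ)/def2-SVP in the gas phase. The blind forecast of 23.0 kcal/mol for the barrier in electronic energy above the separated molecules at ωB97M-V/def2-TZVP//B3LYP-D3(BJ)/def2-SVP in the gas phase lies 5.9 kcal/mol over the calculated value. The product side comes out as a reaction energy of -33.5 kcal/mol in electronic energy between the separate, relaxed molecules of the two sides at ωB97M-V/def2-TZVP//B3LYP-D3(BJ)/def2-SVP in the gas phase. On that energy, the blind forecast of -27.0 kcal/mol for the reaction energy in electronic energy between the separate, relaxed molecules of the two sides at ωB97M-V/def2-TZVP//B3LYP-D3(BJ)/def2-SVP in the gas phase lies 6.5 kcal/mol over the calculated value.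

Now the kinds of energy, one after another. Going from electronic energy to electronic energy with zero-point energy at B3LYP-D3(BJ)/def2-SVP in the gas phase raises the barrier, counted from the separated molecules, by 1.2 kcal/mol. The enthalpy of activation is the enthalpy of the saddle point minus that of the reactants, thermal terms included. Going from electronic energy to enthalpy at B3LYP-D3(BJ)/def2-SVP in the gas phase moves the barrier, counted from the separated molecules, by 0.7 kcal/mol, which counts as about the same. Next, going from electronic energy to free energy (harmonic, 1 atm) at B3LYP-D3(BJ)/def2-SVP in the gas phase raises the barrier, counted from the separated molecules, by 14.3 kcal/mol. With the other treatment of low modes and the other standard state, the calculation has a barrier of 30.1 kcal/mol in free energy (low modes after Grimme, 1 M) above the separated molecules at ωB97M-V/def2-TZVP//B3LYP-D3(BJ)/def2-SVP in the gas phase.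

Same geometries, other levels: the barrier in electronic energy above the separated molecules in the gas phase, always with the saddle point and the minima on both sides as optimised at B3LYP-D3(BJ)/def2-SVP, comes to 10.1 kcal/mol at B3LYP-D3(BJ)/def2-SVP, 13.5 kcal/mol at M06-2X/6-31G(d), 14.9 kcal/mol at PBE0-D3(BJ)/def2-TZVP, 16.3 kcal/mol at ωB97X-D/6-311+G(d,p) and 17.1 kcal/mol at ωB97M-V/def2-TZVP. Solvent models come at the end of the list. Going from the gas phase to a conductor-like polarizable continuum model of acetonitrile at B3LYP-D3(BJ)/def2-SVP, in electronic energy, raises the barrier, counted from the separated molecules, by 3.4 kcal/mol. Going from the gas phase to the SMD (solvation model based on density) continuum model of acetonitrile at B3LYP-D3(BJ)/def2-SVP, in electronic energy, raises the barrier, counted from the separated molecules, by 1.6 kcal/mol. For the second solvent, going from the gas phase to a conductor-like polarizable continuum model of toluene at B3LYP-D3(BJ)/def2-SVP, in electronic energy, raises the barrier, counted from the separated molecules, by 1.8 kcal/mol. Going from the gas phase to the SMD (solvation model based on density) continuum model of toluene at B3LYP-D3(BJ)/def2-SVP, in electronic energy, moves the barrier, counted from the separated molecules, by 0.0 kcal/mol, which counts as about the same.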